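In `C/[C:1](=[CH:4]/[C:7](C(F)(F)F)=[O:9])[O:8][C:3](=O)C1CC1>>C[C:1](/[CH:4]=[C:7](/C(F)(F)F)[O:9][C:3](=O)C1CC1)=[O:8]`, O9-C3 forms. In the same step, O8-C3 breaks. The step drawn here, read from left to right, is a 1,5-shift of an acyl group between the two oxygens of an enol ester of a 1,3-dicarbonyl compound.

The reactant is a neutral molecule, and the product is an isomer of it. C1 carries a methyl group, the ester oxygen O8 and a double bond to C4. C4 bears one hydrogen and is joined to C7. C7 is a ketone carbon: it carries the trifluoromethyl group and the carbonyl oxygen O9. As drawn, O8 and C7 stand on the same side of the double bond between C1 and C4, with the methyl group on the opposite side. O8 is bonded to C3, the carbonyl carbon of the ester. C3 also carries its own carbonyl oxygen, which takes no part in the bond changes, and a cyclopropyl group, whose three-membered ring is present on both sides of the reaction.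

The two oxygens exchange their roles along the chain that links them. C1-O8 rises to a double bond, C4-C1 drops to a single bond, C7-C4 rises to a double bond and O9-C7 drops to a single bond. In the product, C1 is a ketone carbon bearing the methyl group and O8, while C7 bears the trifluoromethyl group and the ester oxygen O9, which is now bonded to C3; O9 and C1 stand on the same side of the new double bond between C7 and C4.

The geometries come from B3LYP-D3(BJ)/def2-SVP; the barriers, electronic energies in the gas phase, count from the reactant at its lowest located minimum. This step's barrier is 14.8 kcal/mol at B3LYP-D3(BJ)/def2-SVP and 14.7 kcal/mol at B3LYP-D3(BJ)/def2-TZVP: it moves by -0.1 kcal/mol. Over 160 steps of the class, computed alike, that change has a median of -0.1 kcal/mol; its middle eight tenths run from -0.5 kcal/mol to +0.7 kcal/mol: this step lies inside that span. A small median move, -0.1 kcal/mol: on a next step of this class computed alike allow for 0.8 kcal/mol around the barrier at B3LYP-D3(BJ)/def2-SVP with the median added: so near the sum came to the barrier at B3LYP-D3(BJ)/def2-TZVP in eight of ten or more of these steps. Tried on this step: 14.7 kcal/mol expected, 14.7 kcal/mol found at B3LYP-D3(BJ)/def2-TZVP: off by 0.0 kcal/mol, inside the allowance.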